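Student: Here is the step, `CCOc1ccc([C@@H]([C@H]2OC(=O)c3c(OC)cc(OC)cc32)[OH:9])cc1.CN(C)c1cc[n+:1]([C:6](C)=O)cc1.CC(C)C(=O)[O-:7]>>CCOc1ccc([C@@H]([C@H]2OC(=O)c3c(OC)cc(OC)cc32)[O:9][C:6](C)=O)cc1.CC(C)C(=O)[OH:7].CN(C)c1cc[n:1]cc1`. Which bonds change, and how high is its barrier?

Tutor: Take the labels one at a time. O9-C6 forms and H9-O7 forms, while C6-N1 breaks and O9-H9 breaks. The change drawn is an acyl transfer from an acyl pyridinium ion to an alcohol, with a carboxylate taking the proton.

Now look at what surrounds those atoms. C6 is the carbonyl carbon of the acetyl group, and it is bonded to N1, the ring nitrogen of the acetyl dimethylaminopyridinium, which bears the formal positive charge. The dimethylamino group stands on the ring carbon opposite N1. O9 is the hydroxyl oxygen of the substrate, on a carbon that also bears the ethoxyphenyl ring and the ring carbon next to the ester oxygen. H9 is the hydroxyl hydrogen. O7 is an oxygen of the isobutyrate, which bears the formal negative charge. In the products, O9 belongs to an acetate ester, the former H9 is bonded to O7 in the acid, and N1 is the neutral ring nitrogen of the dimethylaminopyridine.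

Three partners meet in this one step. At the transition state, how far is O9 from C6, how long is C6-N1, and is H9 nearer to O7 or to O9?

For the two bonds that break, the calculation returns C6-N1 at 1.47 Å at the path's reactant end and an O9-H9 distance of 1.00 Å at the path's reactant end. Now the saddle point: the optimised structure has an O9-C6 distance of 2.01 Å and H9-O7 at 1.15 Å and C6-N1 at 1.52 Å and O9-H9 at 1.26 Å in the transition structure. The two new bonds show O9-C6 of length 1.37 Å at the product end and an H9-O7 distance of 0.98 Å at the product end of the path.

The Wiberg bond orders are those of GFN2-xTB. How far has each bond changed at the transition state? Among the forming bonds we find O9-C6 with a bond order of 0.31 at the saddle and H9-O7 with a bond order of 0.50. Among the breaking bonds we find C6-N1 with a bond order of 0.83 and O9-H9 with a bond order of 0.33.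

That leaves your question about height. The zero is the minimum at the start of the path, in gas-phase electronic energy; in that minimum the molecules lie together as one complex. The source of coordinates and energies is OrbMol v2 (a neural network potential). The potential stands in for ωB97M-V/def2-TZVPD. Every electronic energy includes a correction from a small network trained on like steps at the potential's target DFT level. The calculation finds a barrier that comes to 6.3 kcal/mol. For the step as a whole it gives a reaction energy of -11.6 kcal/mol, between the path's two minima, the products staying together as one complex. The start is one located arrangement of the partners, in one conformer, which need not be the lowest. Electronic energies hold no zero-point energy, while a hydrogen moves in this step. The path ends with the pyridine off the carbon, and a shallow adduct in between cannot be ruled out at the reference level.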